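`N#CC[C:4]([S:6][CH2:2][CH:3]=[CH2:9])=[CH2:8]`

Six atoms carry all the change in this step: C8, C4, S6, C2, C3 and C9. In the starting material `N#CC[C:4]([S:6][CH2:2][CH:3]=[CH2:9])=[CH2:8]` they lie in a chain. C8 is the methylene end of a double bond to C4, C4 is bonded to sulfur S6, S6 holds the allyl group through C2, and that allyl group runs on through C3 to its terminal carbon C9. C4 also bears a methylene group with a cyano group on it, and this side arm stays as it is. In the product `N#CC[C:4](=[S:6])[CH2:8][CH2:9][CH:3]=[CH2:2]` the chain has been rejoined at its other end. The bond C8-C9 forms. The bond S6-C2 breaks. C4-S6 rises to a double bond, and C2-C3 rises to a double bond as well. C8-C4 drops to a single bond, and C3-C9 drops to a single bond. So an allyl vinyl sulfide goes over into a thioketone with a butenyl chain, and the allyl group ends up attached by the carbon that was free at the start.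

At the saddle point the reacting atoms form a ring of six atoms, and the calculation finds it in a boat shape. The saddle point and the minima on both sides were optimised once, and the other levels are single points on those structures.

As someone who wants to plan with such a figure, I ask plain questions. How high is the barrier at the level that found the structures? What do the other levels make of it, and how does the reaction energy come out in each case? What does the dispersion term do?

The convention comes first: the level is B3LYP-D3(BJ)/def2-SVP in the gas phase and the energies are given in electronic energy, unless something else is named; a barrier is counted from the reactant at its lowest located minimum.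

For the barriers, with the saddle point and the minima on both sides kept as optimised at B3LYP-D3(BJ)/def2-SVP, the barrier in electronic energy above the reactant at its lowest located minimum in the gas phase comes to 21.1 kcal/mol at B3LYP-D3(BJ)/def2-SVP, 24.7 kcal/mol at B3LYP/def2-SVP, 19.4 kcal/mol at B3LYP-D3(BJ)/6-31G(d) and 29.6 kcal/mol at ωB97M-V/def2-TZVP.

Next the reaction energies, in the same order of levels. The level of the geometries yields a reaction energy of -6.0 kcal/mol in electronic energy between the separate, relaxed molecules of the two sides at B3LYP-D3(BJ)/def2-SVP in the gas phase. With the dispersion term left out there is a reaction energy of -5.0 kcal/mol in electronic energy between the separate, relaxed molecules of the two sides at B3LYP/def2-SVP//B3LYP-D3(BJ)/def2-SVP in the gas phase. The change of basis set leads to a reaction energy of -7.3 kcal/mol in electronic energy between the separate, relaxed molecules of the two sides at B3LYP-D3(BJ)/6-31G(d)//B3LYP-D3(BJ)/def2-SVP in the gas phase. The remaining level returns a reaction energy of -3.7 kcal/mol in electronic energy between the separate, relaxed molecules of the two sides at ωB97M-V/def2-TZVP//B3LYP-D3(BJ)/def2-SVP in the gas phase.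

Now the shifts in the barrier. As for dispersion, at B3LYP-D3(BJ)/def2-SVP, in electronic energy, the D3(BJ) dispersion term lowers the barrier, counted from the reactant at its lowest located minimum, by 3.6 kcal/mol. For the other basis set, set against B3LYP-D3(BJ)/def2-SVP, B3LYP-D3(BJ)/6-31G(d)//B3LYP-D3(BJ)/def2-SVP lowers the barrier, counted from the reactant at its lowest located minimum, by 1.7 kcal/mol, both in electronic energy in the gas phase. For the remaining level, set against B3LYP-D3(BJ)/def2-SVP, ωB97M-V/def2-TZVP//B3LYP-D3(BJ)/def2-SVP raises the barrier, counted from the reactant at its lowest located minimum, by 8.4 kcal/mol, both in electronic energy in the gas phase.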